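`COC(=O)C[N+:5](=[CH2:7])[O-:8].CO[CH:2]=[CH2:3]`

C7-C2 and O8-C3 have to be made, and those are the two new bonds. C7-N5 drops to a single bond, and so does C2-C3. The step as drawn: `COC(=O)C[N+:5](=[CH2:7])[O-:8].CO[CH:2]=[CH2:3]>>COC(=O)C[N:5]1[CH2:7][C@@H:2](OC)[CH2:3][O:8]1`.

As drawn, from left to right, this step is a 1,3-dipolar cycloaddition of a nitrone to an alkene.

Reading the left side atom by atom. In `[CH2:7]=[N+:5]([O-:8])CC(=O)OC`, N5 carries the formal plus charge and O8 the formal minus charge. N5 is double-bonded to C7, a methylene end, singly bonded to O8, and also carries a methylene that leads on to the methyl ester group. In `[CH2:3]=[CH:2]OC`, C2 and C3 are joined by the double bond; C2 carries the methoxy group and C3 is the methylene end. On the right side, in `COC(=O)C[N:5]1[CH2:7][C@@H:2](OC)[CH2:3][O:8]1`, N5, C7, C2, C3 and O8 make up a five-membered ring with no formal charges left. Going round it: N5 to C7, C7 to C2, C2 to C3, C3 to O8, O8 back to N5. C2 still holds the methoxy group and is now a stereocentre; the ester arm stays on N5. At the transition state the reacting atoms form a ring of five atoms, and this one is exo, with methoxy as the reference group.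

Two conventions for later. What follows is electronic energy at B3LYP-D3(BJ)/def2-SVP in the gas phase, with each barrier counted from the complex of the two partners, wherever nothing else is named. By bond order is meant the Wiberg bond order in the IAO basis, by charge the IAO charge.

Now along the path from the reactant end. The pairs to watch are C7 with C2 and O8 with C3: once 1% of the stretch of the path in which the bonds change lies behind, the electronic energy at B3LYP-D3(BJ)/def2-SVP in the gas phase has come to 7.3 kcal/mol above the complex of the two partners; C7-C2 measures 2.68 Å (bond order 0.05), O8-C3 measures 2.57 Å (0.05).

How high is the top of the path? The calculation finds a barrier that comes to 20.7 kcal/mol in electronic energy above the complex of the two partners at B3LYP-D3(BJ)/def2-SVP in the gas phase. Beside it stands a barrier that comes to 23.5 kcal/mol in electronic energy above the complex of the two partners at ωB97M-V/def2-TZVP//B3LYP-D3(BJ)/def2-SVP in the gas phase.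

Where does the transition state lie? 50% of the stretch of the path in which the bonds change lies before the transition state. And how far have the bond changes come there? Judged by how far the bond changes have come at the transition state, 42% on average (under 40% early, over 60% late), the transition state is central; the per cent of the stretch says where it lies on the way, which is another measure. The path runs in one stage.

Now back to C7-C2 and O8-C3 on the other side of the saddle point: once 74% of the stretch of the path in which the bonds change lies behind, the electronic energy at B3LYP-D3(BJ)/def2-SVP in the gas phase has come to 10.5 kcal/mol above the complex of the two partners; C7-C2 measures 1.82 Å (bond order 0.77), O8-C3 measures 1.86 Å (0.68).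

At 74% of that stretch the path is not yet at its end: the energy there lies 30.8 kcal/mol above the minimum at the product end of the path. The calculation gives a -20.3 kcal/mol reaction energy in electronic energy between the minima at the two ends of the path at B3LYP-D3(BJ)/def2-SVP in the gas phase.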